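Here is the step as drawn: `O=Cc1ccc([C:9]#[N+:6][S-:2])cc1.CO[CH:5]=[CH2:4]>>CO[C@@H:5]1[S:2][N:6]=[C:9](c2ccc(C=O)cc2)[CH2:4]1`. Start with what sits on the reacting atoms. C5 carries a methoxy group and one hydrogen, while C4 is the plain methylene end of the double bond. C9 carries a benzene ring, and an aldehyde group stands on the opposite corner of that ring. C9 is joined to N6, which carries a formal plus charge, and N6 is joined to S2, which carries a formal minus charge. Two new bonds form, C9-C4 and S2-C5. C4-C5 drops to a single bond, and C9-N6 goes from triple to double as drawn. The product is a five-membered ring holding sulfur and nitrogen.

The step drawn here, read from left to right, is a 1,3-dipolar cycloaddition of a nitrile sulfide to an alkene.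

The forecaster reasoned that the methoxy group would push electron density onto C4. It reasoned that the aldehyde group would drain electron density through the ring and make C9 more accepting. The forecaster pictured C4 meeting C9 and sulfur bonding to C5 as a matched pairing. It concluded that the two partners should react with ease. The forecaster argued that two pi bonds would be traded for two sigma bonds. It expected the energetic dipole to give a strongly downhill step.

For the numbers, the level is ωB97M-V/def2-TZVP//B3LYP-D3(BJ)/def2-SVP in the gas phase and the energies are given in electronic energy, unless something else is named; a barrier is counted from the separated molecules. The calculation finds a barrier in electronic energy above the separated molecules at ωB97M-V/def2-TZVP//B3LYP-D3(BJ)/def2-SVP in the gas phase that comes to 8.6 kcal/mol. The blind forecast of 9.0 kcal/mol for the barrier in electronic energy above the separated molecules at ωB97M-V/def2-TZVP//B3LYP-D3(BJ)/def2-SVP in the gas phase lies 0.4 kcal/mol over the calculated value and counts as a hit.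

The same saddle point also stands at a barrier in electronic energy above the complex of the two partners at ωB97M-V/def2-TZVP//B3LYP-D3(BJ)/def2-SVP in the gas phase that comes to 14.4 kcal/mol. Counted from the complex of the two partners the barrier in electronic energy at B3LYP-D3(BJ)/def2-SVP in the gas phase is 7.8 kcal/mol higher than counted from the separated molecules. Keep basis-set superposition in mind: with a double-zeta basis, partners that sit close use each other's basis functions, so the complex and the saddle point both come out a few kcal/mol too low relative to the separated molecules.

Now keep the structures and change the method. Keeping the structures of the saddle point and of the minima on both sides as B3LYP-D3(BJ)/def2-SVP gave them, the barrier in electronic energy above the separated molecules in the gas phase is 3.3 kcal/mol at B3LYP-D3(BJ)/def2-SVP, 3.1 kcal/mol at B3LYP-D3(BJ)/6-31G(d), 3.0 kcal/mol at PBE0-D3(BJ)/def2-SVP, 5.0 kcal/mol at PBE0-D3(BJ)/def2-TZVP and 8.6 kcal/mol at ωB97M-V/def2-TZVP. One change at a time, in electronic energy in the gas phase, the change from B3LYP-D3(BJ)/def2-SVP to B3LYP-D3(BJ)/6-31G(d)//B3LYP-D3(BJ)/def2-SVP moves the barrier, counted from the separated molecules, by 0.1 kcal/mol, which counts as about the same. Next, in electronic energy in the gas phase, the change from B3LYP-D3(BJ)/def2-SVP to PBE0-D3(BJ)/def2-SVP//B3LYP-D3(BJ)/def2-SVP moves the barrier, counted from the separated molecules, by 0.2 kcal/mol, which counts as about the same. Then, in electronic energy in the gas phase, the change from B3LYP-D3(BJ)/def2-SVP to PBE0-D3(BJ)/def2-TZVP//B3LYP-D3(BJ)/def2-SVP raises the barrier, counted from the separated molecules, by 1.8 kcal/mol.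

Last comes a surrounding medium, with two continuum models for each of two solvents. For the first solvent, going from the gas phase to a conductor-like polarizable continuum model of acetonitrile at B3LYP-D3(BJ)/def2-SVP, in electronic energy, raises the barrier, counted from the separated molecules, by 1.6 kcal/mol, and going from the gas phase to the SMD (solvation model based on density) continuum model of acetonitrile at B3LYP-D3(BJ)/def2-SVP, in electronic energy, raises the barrier, counted from the separated molecules, by 1.9 kcal/mol. For the second, going from the gas phase to a conductor-like polarizable continuum model of toluene at B3LYP-D3(BJ)/def2-SVP, in electronic energy, moves the barrier, counted from the separated molecules, by 0.8 kcal/mol, which counts as about the same, and going from the gas phase to the SMD (solvation model based on density) continuum model of toluene at B3LYP-D3(BJ)/def2-SVP, in electronic energy, raises the barrier, counted from the separated molecules, by 1.5 kcal/mol.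

The path leads to the ring product `CO[C@H]1CC(c2ccc(C=O)cc2)=NS1`. The step ends with a reaction energy in electronic energy between the minima at the two ends of the path at ωB97M-V/def2-TZVP//B3LYP-D3(BJ)/def2-SVP in the gas phase that comes to -45.8 kcal/mol. Next stands a reaction energy in electronic energy between the minima at the two ends of the path at B3LYP-D3(BJ)/def2-SVP in the gas phase that comes to -35.5 kcal/mol. The calculation adds a reaction energy in electronic energy between the separate, relaxed molecules of the two sides at ωB97M-V/def2-TZVP//B3LYP-D3(BJ)/def2-SVP in the gas phase that comes to -51.8 kcal/mol. The blind forecast of -43.0 kcal/mol for the reaction energy in electronic energy between the separate, relaxed molecules of the two sides at ωB97M-V/def2-TZVP//B3LYP-D3(BJ)/def2-SVP in the gas phase lies 8.8 kcal/mol over the calculated value.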